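I start with the drawing: `[CH:5]#[N+:3][S-:9].Cc1cccc(/[CH:4]=[N:6]/C)c1>>Cc1cccc([C@@H:4]2[CH:5]=[N:3][S:9][N:6]2C)c1`. Partner A is `[CH:5]#[N+:3][S-:9]`, which bears N3, C5 and S9, and partner B is `C/[N:6]=[CH:4]/c1cccc(C)c1`, which bears C4 and N6. C5 carries one hydrogen and is triple-bonded to N3, and N3 holds S9 at the far end. N3 bears the formal positive charge, S9 the formal negative one. C4 carries one hydrogen and a benzene ring with a methyl group on it. N6 carries a methyl group of its own.

Now the bonds. C5-C4 and S9-N6 form, and a five-membered ring closes. C4-N6 drops to a single bond. C5-N3 is drawn as a double bond in the product. The step drawn here, read from left to right, is a 1,3-dipolar cycloaddition of a nitrile sulfide to an imine. This way round is computed here as a rival to the other one; whether partners of these two kinds take it in an experiment is not said here.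

So I have questions. Does the ring close in one stage or through an intermediate? How far has each new bond come at the saddle point? Which partner gives electrons? What does it cost to bend each one?

I go to the saddle point, which has a single imaginary frequency of 437i cm-1. The optimised structure has lengths of 2.08 Å for C5-C4 and 2.52 Å for S9-N6 at the transition state. For scale, the product has C5-C4 at 1.54 Å at the product end of the path and S9-N6 at 1.76 Å.

Lengths alone leave me short, so I need a measure of bonding. The bond orders are of Wiberg's kind, in the IAO basis and the charges are IAO charges, at B3LYP-D3(BJ)/def2-SVP. The calculation shows C5-C4 with a bond order of 0.38 at the transition state and S9-N6 with a bond order of 0.31. The two forming bonds have made 37% of their change in bond order on average. Where does that place the saddle point? The transition state is early, and the path runs in one stage.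

Next, the electrons. Partner A has given up 0.06 e of charge at the transition state, and partner B has taken up 0.06 e of charge at the transition state. Which orbital pair lies closer? The gap from the HOMO of partner A to the LUMO of partner B at B3LYP-D3(BJ)/def2-SVP, 5.0 eV, is smaller than the gap from the HOMO of partner B to the LUMO of partner A at B3LYP-D3(BJ)/def2-SVP, 5.9 eV.

Now the height of the climb. The level is ωB97M-V/def2-TZVP//B3LYP-D3(BJ)/def2-SVP in the gas phase and the energies are given in electronic energy, unless something else is named; a barrier is counted from the separated molecules. I arrive at a barrier of 15.6 kcal/mol in electronic energy above the separated molecules at ωB97M-V/def2-TZVP//B3LYP-D3(BJ)/def2-SVP in the gas phase.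

What goes into the climb? The 21.8 kcal/mol of electronic energy to distort partner A, the 8.2 kcal/mol of electronic energy to distort partner B and the electronic interaction energy of -18.9 kcal/mol between them add up to the barrier of 11.1 kcal/mol in electronic energy above the separated molecules at B3LYP-D3(BJ)/def2-SVP in the gas phase.

Where does the step end? It ends with a -34.8 kcal/mol reaction energy in electronic energy between the separate, relaxed molecules of the two sides at ωB97M-V/def2-TZVP//B3LYP-D3(BJ)/def2-SVP in the gas phase.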